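Two groups catch the eye in `FC(F)(F)/[CH:5]=[CH:6]/[CH:8]=[CH2:3].C1CC1[CH:2]=[O:9]>>FC(F)(F)[C@H:5]1[CH:6]=[CH:8][CH2:3][C@@H:2](C2CC2)[O:9]1`: a trifluoromethyl group on C5, at one end of the diene, and a cyclopropyl group on C2, the carbonyl carbon of the aldehyde. As drawn, from left to right, this step is a hetero-Diels-Alder reaction of a diene with a heterodienophile. The diene `[CH2:3]=[CH:8]/[CH:6]=[CH:5]/C(F)(F)F` is a chain of four carbons in the order C5, C6, C8, C3, with double bonds at C6-C5 and C3-C8 and a single bond at C8-C6. Its other end, C3, is a methylene end with no substituent. The aldehyde `[O:9]=[CH:2]C1CC1` brings a carbon-oxygen double bond, C2-O9. On the right stands one molecule, `FC(F)(F)[C@H:5]1[CH:6]=[CH:8][CH2:3][C@@H:2](C2CC2)[O:9]1`, with a six-membered ring that holds one oxygen and five carbons. Two bonds form: C3-C2 ties the methylene end to the carbonyl carbon, and C5-O9 ties the carbon with the trifluoromethyl group to the carbonyl oxygen. No bond breaks outright. C2-O9 drops to a single bond, C6-C5 drops to a single bond and C3-C8 drops to a single bond. C8-C6 rises to a double bond. C5 and C2 are stereocentres in the product, each drawn with a defined configuration, and the trifluoromethyl and cyclopropyl groups now stand on the two ring carbons joined to O9. The transition state is endo, the reference group being the cyclopropyl group. In this class two molecules become one; the geometries, the harmonic frequencies and the energies all come from one level, B3LYP-D3(BJ)/def2-SVP in the gas phase; the two reaction energies told here are taken between the separate, relaxed molecules of the two sides, as the product side's energy less the reactant side's. The electronic reaction energy of this step, -22.6 kcal/mol, becomes -17.8 kcal/mol with zero-point energy: the correction amounts to +4.8 kcal/mol. Zero-point energy is what vibrations hold even at absolute zero; two molecules end as one, so free motion has turned into further vibrations, and the product side holds more zero-point energy. Taking every class together, over 22,029 computed steps in which two molecules become one, none larger than 28 non-hydrogen atoms, the middle one of the corrections is +4.5 kcal/mol; four in five stay between +3.4 kcal/mol and +5.6 kcal/mol; for a step whose class is not counted, that gives: electronic reaction energy plus 4.5 kcal/mol, margin 1.1 kcal/mol. That margin comes from the classes counted, most of them cycloadditions, and holds less often outside them. In this one class 648 steps are counted: median correction +5.0 kcal/mol, four fifths of them between +3.4 kcal/mol and +5.7 kcal/mol; the step told here stands inside that range. On a further step of the class the estimate of the reaction energy with zero-point energy is its electronic reaction energy plus 5.0 kcal/mol, give or take 1.6 kcal/mol, as far as that range reaches from the median; a margin here is on the correction alone, not on the reaction energy's own accuracy. Here the rule by the count of molecules yields -18.1 kcal/mol and the calculation -17.8 kcal/mol: a gap of 0.3 kcal/mol, inside that rule's margin of 1.1 kcal/mol. The class's rule yields -22.6 kcal/mol plus 5.0 kcal/mol, that is -17.6 kcal/mol, and leaves 0.2 kcal/mol to the computed -17.8 kcal/mol: inside the class's margin of 1.6 kcal/mol; of the two the class's rule lands nearer.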